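The reactant `FC(F)(F)c1cccc([C:7]2=[CH:1][CH2:9]O[CH2:6]2)c1` holds a five-membered ring with one oxygen atom. C9 and C6 are the two ring carbons bonded to that oxygen, and each carries two hydrogens, H9 on C9 and H6 on C6 among them. C1 stands next to C9, C7 stands next to C6, and these two share the ring double bond. C7 also bears the aryl ring with its trifluoromethyl group.

The reaction under study is `FC(F)(F)c1cccc([C:7]2=[CH:1][CH2:9]O[CH2:6]2)c1>>FC(F)(F)c1cccc(-[c:7]2[cH:1][cH:9]o[cH:6]2)c1.[H][H]`.

As drawn, from left to right, this step is a loss of dihydrogen from a five-membered ring (a 1,4-elimination across the ring).

H9-C9 and C6-H6 break and H9-H6 forms; C9-C1 and C7-C6 rise to double bonds, and C1-C7 drops to a single bond.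

The forecaster reasoned that the cost of the barrier would lie in two strong bonds to hydrogen breaking at once, and that the gain from the new ring and the new bond between the hydrogens would develop only late. The aryl group on C7 was expected to matter little to the barrier, since it would stay apart from the reacting hydrogens. The forecaster argued that the loss of two bonds to hydrogen would be set against one new bond between the hydrogens and one new carbon-carbon pi bond. The forecaster assumed that the new ring would gain only weak stabilisation. The step was therefore expected to be uphill in electronic energy, with the aryl group trimming the cost slightly through extended conjugation.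

For the energies that now enter, the level is ωB97M-V/def2-TZVP//B3LYP-D3(BJ)/def2-SVP in the gas phase and the energies are given in electronic energy, unless something else is named; a barrier is counted from the reactant at its lowest located minimum. The saddle point of this step lies at a barrier in electronic energy above the reactant at its lowest located minimum at ωB97M-V/def2-TZVP//B3LYP-D3(BJ)/def2-SVP in the gas phase that comes to 54.1 kcal/mol. The blind forecast of 50.0 kcal/mol for the barrier in electronic energy above the reactant at its lowest located minimum at ωB97M-V/def2-TZVP//B3LYP-D3(BJ)/def2-SVP in the gas phase lies 4.1 kcal/mol under the calculated value.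

The count can also start elsewhere. The same saddle point then shows a barrier in electronic energy above the minimum at the reactant end of the path at ωB97M-V/def2-TZVP//B3LYP-D3(BJ)/def2-SVP in the gas phase that comes to 54.0 kcal/mol.

The method is the next thing to vary. With the saddle point and the minima on both sides kept as optimised at B3LYP-D3(BJ)/def2-SVP, the barrier in electronic energy above the reactant at its lowest located minimum in the gas phase comes to 51.4 kcal/mol at B3LYP-D3(BJ)/def2-SVP, 54.7 kcal/mol at B3LYP-D3(BJ)/6-31G(d), 50.4 kcal/mol at PBE0-D3(BJ)/def2-SVP, 51.3 kcal/mol at PBE0-D3(BJ)/def2-TZVP and 54.1 kcal/mol at ωB97M-V/def2-TZVP. The comparisons that come next take the method of the geometries as their reference. Going from B3LYP-D3(BJ)/def2-SVP to B3LYP-D3(BJ)/6-31G(d)//B3LYP-D3(BJ)/def2-SVP, in electronic energy in the gas phase, raises the barrier, counted from the reactant at its lowest located minimum, by 3.3 kcal/mol. Going from B3LYP-D3(BJ)/def2-SVP to PBE0-D3(BJ)/def2-SVP//B3LYP-D3(BJ)/def2-SVP, in electronic energy in the gas phase, moves the barrier, counted from the reactant at its lowest located minimum, by 1.0 kcal/mol, which counts as about the same, and going from B3LYP-D3(BJ)/def2-SVP to PBE0-D3(BJ)/def2-TZVP//B3LYP-D3(BJ)/def2-SVP, in electronic energy in the gas phase, moves the barrier, counted from the reactant at its lowest located minimum, by 0.1 kcal/mol, which counts as about the same.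

Two solvents, each in two continuum models, come last. Going from the gas phase to a conductor-like polarizable continuum model of acetonitrile at B3LYP-D3(BJ)/def2-SVP, in electronic energy, moves the barrier, counted from the reactant at its lowest located minimum, by 0.3 kcal/mol, which counts as about the same, and going from the gas phase to the SMD (solvation model based on density) continuum model of acetonitrile at B3LYP-D3(BJ)/def2-SVP, in electronic energy, moves the barrier, counted from the reactant at its lowest located minimum, by 0.3 kcal/mol, which counts as about the same. Going from the gas phase to a conductor-like polarizable continuum model of toluene at B3LYP-D3(BJ)/def2-SVP, in electronic energy, moves the barrier, counted from the reactant at its lowest located minimum, by 0.2 kcal/mol, which counts as about the same, and going from the gas phase to the SMD (solvation model based on density) continuum model of toluene at B3LYP-D3(BJ)/def2-SVP, in electronic energy, moves the barrier, counted from the reactant at its lowest located minimum, by 0.4 kcal/mol, which counts as about the same.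

What remains is where the step leads. The step carries a reaction energy of 13.7 kcal/mol in electronic energy between the minima at the two ends of the path at ωB97M-V/def2-TZVP//B3LYP-D3(BJ)/def2-SVP in the gas phase. A second figure for the same path is a reaction energy of 12.6 kcal/mol in electronic energy between the minima at the two ends of the path at B3LYP-D3(BJ)/def2-SVP in the gas phase. The third figure is a reaction energy of 14.8 kcal/mol in electronic energy between the separate, relaxed molecules of the two sides at ωB97M-V/def2-TZVP//B3LYP-D3(BJ)/def2-SVP in the gas phase. The blind forecast of 8.0 kcal/mol for the reaction energy in electronic energy between the separate, relaxed molecules of the two sides at ωB97M-V/def2-TZVP//B3LYP-D3(BJ)/def2-SVP in the gas phase lies 6.8 kcal/mol under the calculated value.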